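`[CH:9](=[CH2:8])COc1[c:7]c(c(c(c1C(=O)/C=C/c1c(-c2sc(nc2C)C)nn(c1)-c1ccc(F)cc1)C)Cl)C`

C8-C7 and C8-C9 are the two bonds on our board this morning, labelled in this drawing: `[CH:9](=[CH2:8])COc1[c:7]c(c(c(c1C(=O)/C=C/c1c(-c2sc(nc2C)C)nn(c1)-c1ccc(F)cc1)C)Cl)C>>[CH:9]1[CH2:8][c:7]2c(c(Cl)c(C)c(c2OC1)C(/C=C/c1cn(-c2ccc(F)cc2)nc1-c1c(nc(C)s1)C)=O)C`. Let us take them in turn. C8-C7 forms, joining C7, the ring carbon with the open valence, to C8, the terminal methylene carbon of the allyl group. C8-C9 turns into a single bond, and in the product C9 carries the unpaired electron. As drawn, the step is an attack of an aryl radical on an allyl group that makes a six-membered ring.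

Now the surroundings. C7 stands between a ring carbon bearing a methyl group and a ring carbon bearing the ether oxygen. That oxygen ties the allyl group to the ring through a methylene attached to C9. The remaining ring positions carry the ketone carbonyl, a second methyl group and the chlorine.

So what do we ask? How close are C8 and C7 in the transition structure? How much has C8-C9 stretched there, compared with the reactant? In the reactant we have C8-C9 at 1.32 Å at the reactant end of the path. The saddle point shows C8-C7 of length 2.32 Å at the transition state beside C8-C9 at 1.35 Å at the transition state. The new ring carries C8-C7 of length 1.52 Å at the end of the path beside a C8-C9 distance of 1.48 Å at the product end.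

Now we ask how high the barrier is, and how the two sides compare in energy. One note on the numbers: energies are gas-phase free energy (low modes after Grimme, 1 atm and 298 K), counted from the path's first minimum. Both geometries and energies rest on OrbMol v2, which is a neural network potential. The climb comes out as a barrier of 8.6 kcal/mol. Across the whole step we find a reaction energy that comes to -35.3 kcal/mol between the two end minima. The barrier rests on a single initial conformer. The potential stands in for ωB97M-V with def2-TZVPD.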